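`C[C:9](=O)[C@@:8]1(C)[CH:2]=[CH:5][C:3](c2ccccn2)=[CH:4]1>>C[C:9](=O)[C@H:4]1[C:8](C)=[CH:2][CH:5]=[C:3]1c1ccccn1`

`C[C:9](=O)[C@:8]1(C)[CH:2]=[CH:5][C:3](C(F)(F)F)=[CH:4]1>>C[C:9](=O)[C@@H:4]1[C:8](C)=[CH:2][CH:5]=[C:3]1C(F)(F)F`

One class holds both reactions shown: taken from left to right as drawn, either one is a [1,5]-sigmatropic shift of an acyl group around a cyclopentadiene ring.

One change separates the two: the group on C3 is a 2-pyridyl group in the 2-pyridyl member and a trifluoromethyl group in the trifluoromethyl member. The labels run alike in both members, so one account of the bonds serves for the pair. On the left-hand side stands a cyclopentadiene whose one ring carbon outside the double bonds is C8, holding a methyl group and an acetyl group. On the right-hand side stands a cyclopentadiene too, and there that ring carbon is C4, holding a hydrogen and the acetyl group, with the methyl group on the doubly bonded C8. New on the right-hand side is C9-C4 and gone is C9-C8, with C9 the carbonyl carbon of the acetyl group. In the ring, C8-C2 rises to a double bond and C3-C5 rises to a double bond. C4-C3 drops to a single bond and C5-C2 drops to a single bond. The changed group stands on C3 on both sides. That places it on an atom of C3-C5 and C4-C3, two of the ring bonds just named, and next to C4, an atom of the new bond C9-C4. C4 stands between C3 and C8, the ring atom of the lost bond C9-C8.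

Neither the level nor the medium changes: each number is a reaction energy at B3LYP-D3(BJ)/def2-SVP in the gas phase; a difference of 1.0 kcal/mol or less is too close to call; above that, the lower reaction energy is the more negative or less positive one; the structures of reactants and products were optimised once, at B3LYP-D3(BJ)/def2-SVP, and their harmonic frequencies come from that level too; either member's reaction energy is a difference between the reactant and the product, each at its lowest located minimum: right-hand side less left-hand side; free energy is meant at 298.15 K, with each molecule as an ideal gas at 1 atm.

Taken in electronic energy, the reaction energy is -6.7 kcal/mol in the 2-pyridyl member's case and -5.2 kcal/mol in the trifluoromethyl member's; the difference comes to 1.5 kcal/mol, and the lower value belongs to the 2-pyridyl member.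

In free energy, -6.5 kcal/mol is computed as the reaction energy of the 2-pyridyl member, -5.3 kcal/mol as that of the trifluoromethyl member, so that the 2-pyridyl member lies 1.2 kcal/mol lower.

Run the trifluoromethyl member's reaction forwards and the 2-pyridyl member's backwards, on paper: the energy of that exchange is the trifluoromethyl member's reaction energy less the 2-pyridyl member's.

On going from electronic energy to free energy the reaction energy of the 2-pyridyl member shifts by +0.2 kcal/mol, the one of the trifluoromethyl member by -0.1 kcal/mol; with its sign, the difference is +1.5 kcal/mol before and +1.2 kcal/mol after the change, 0.3 kcal/mol apart.

Within the class (126 counted pairs from 121 reactions), a pair's difference changes by a median of 0.4 kcal/mol, against 0.8 kcal/mol for a reaction energy alone, both as sizes; in eight pairs out of ten the change is 1.1 kcal/mol or less; of 60 pairs with a lower member in electronic energy, that member is still the lower in free energy in 49, the other one in none, and the call is too close in 11; this pair is part of that count.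

For one more pair from the class, take the difference in free energy to be its value in electronic energy: within 1.1 kcal/mol of that value eight times out of ten; of the 60 ranked pairs the ranking survives in 49; single reaction energies are shifted at least twice as much, 0.8 kcal/mol against 0.4 kcal/mol in the median; whether the harmonic treatment is right in itself, these counts do not say.

The rule, applied to this pair, misses by 0.3 kcal/mol, within the 1.1 kcal/mol allowed; in electronic energy as in free energy, the lower reaction energy belongs to the 2-pyridyl member.

How often such an estimate holds was counted on some computed cases of the class; for further cases it may hold less often.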